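`CC(N)[C:1](=O)[CH2:2][CH2:7][NH2:9]`

A: Start with the ring of four atoms in which the bonds change at the saddle point: C1, C2, C7 and N9. The reactant is `CC(N)[C:1](=O)[CH2:2][CH2:7][NH2:9]`. The carbonyl carbon C1 carries the methylene C2, then comes the methylene C7, then the amine nitrogen N9.

B: And the products?

A: `CC(N)[C:1](=O)[NH2:9]` and `[CH2:2]=[CH2:7]`. Reading one side against the other, C1-N9 forms, C2-C1 breaks and C7-N9 breaks. The two methylene carbons leave as ethene, and C2-C7 rises to a double bond.

B: So the nitrogen changes places: it lets go of C7 and takes the seat of C2 at the carbonyl carbon. One bond forms, two break, all in the same step. How high is the barrier for that?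

A: A convention before any energy: what follows is electronic energy at B3LYP-D3(BJ)/def2-SVP in the gas phase wherever nothing else is named, with each barrier counted from the minimum at the reactant end of the path. The saddle point and the minima on both sides of it were optimised there, and the climb comes out as a 56.9 kcal/mol barrier in electronic energy above the minimum at the reactant end of the path at B3LYP-D3(BJ)/def2-SVP in the gas phase.

B: A barrier in a paper is a barrier at some level. What do the other levels give as single points on those structures?

A: Taking them one name after another, the calculation finds a 58.1 kcal/mol barrier in electronic energy above the minimum at the reactant end of the path at B3LYP/def2-SVP//B3LYP-D3(BJ)/def2-SVP in the gas phase.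

B: Next?

A: Then comes a 61.1 kcal/mol barrier in electronic energy above the minimum at the reactant end of the path at M06-2X/def2-TZVP//B3LYP-D3(BJ)/def2-SVP in the gas phase. The remaining level yields a 61.0 kcal/mol barrier in electronic energy above the minimum at the reactant end of the path at ωB97M-V/def2-TZVP//B3LYP-D3(BJ)/def2-SVP in the gas phase.

B: And the reaction energies, in the same order?

A: At the geometry's own level there is a reaction energy in electronic energy between the minima at the two ends of the path at B3LYP-D3(BJ)/def2-SVP in the gas phase that comes to -0.6 kcal/mol. The next in line has a reaction energy in electronic energy between the minima at the two ends of the path at B3LYP/def2-SVP//B3LYP-D3(BJ)/def2-SVP in the gas phase that comes to -1.9 kcal/mol. After that stands a reaction energy in electronic energy between the minima at the two ends of the path at M06-2X/def2-TZVP//B3LYP-D3(BJ)/def2-SVP in the gas phase that comes to 1.4 kcal/mol, and to close the row a reaction energy in electronic energy between the minima at the two ends of the path at ωB97M-V/def2-TZVP//B3LYP-D3(BJ)/def2-SVP in the gas phase that comes to 1.3 kcal/mol.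

B: Now the shifts of the barrier against the geometry's own level. Which way, and by how much?

A: Set against B3LYP-D3(BJ)/def2-SVP, B3LYP/def2-SVP//B3LYP-D3(BJ)/def2-SVP raises the barrier, counted from the minimum at the reactant end of the path, by 1.2 kcal/mol, both in electronic energy in the gas phase.

B: Go on.

A: Set against B3LYP-D3(BJ)/def2-SVP, M06-2X/def2-TZVP//B3LYP-D3(BJ)/def2-SVP raises the barrier, counted from the minimum at the reactant end of the path, by 4.2 kcal/mol, both in electronic energy in the gas phase.

B: And the remaining one?

A: Set against B3LYP-D3(BJ)/def2-SVP, ωB97M-V/def2-TZVP//B3LYP-D3(BJ)/def2-SVP raises the barrier, counted from the minimum at the reactant end of the path, by 4.1 kcal/mol, both in electronic energy in the gas phase.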